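`C[C:4](C)=[CH2:7].O[CH:5](O)[CH3:2]`

How do these two molecules exchange two hydrogens, and how high is the barrier of that step?

Start with the ring of six atoms at the saddle point, H5, C4, C7, H2, C2 and C5, in which the bonds change: `C[C:4](C)=[CH2:7].O[CH:5](O)[CH3:2]>>O[C:5](O)=[CH2:2].C[CH:4](C)[CH3:7]`.

The class of this step gathers steps that start from two molecules, drawn from a public data set and recomputed at one level, in each of which, as here, two carbon-hydrogen bonds form, two carbon-hydrogen bonds break, a carbon-carbon single bond becomes a double bond and a carbon-carbon double bond becomes a single bond. The class takes in which changing bonds share an atom and leaves out all else in a structure; in size the members go up to 10 non-hydrogen atoms.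

Take the reactants one at a time. The alkene `[CH2:7]=[C:4](C)C` is isobutene: C4 bears two methyl groups and is double-bonded to C7, a methylene end with two hydrogens. The diol `[CH3:2][CH:5](O)O` has two hydroxyl groups and H5 on C5, and C5 is singly bonded to C2, a methyl carbon that holds H2 and two further hydrogens.

Now read the changes from the drawing. The C5-H5 bond breaks and the H5-C4 bond forms. In the same step the C2-H2 bond breaks and the H2-C7 bond forms. C5-C2 rises to a double bond, and this gives `[CH2:2]=[C:5](O)O`, with both hydroxyl groups on C5 and a methylene end at C2. C4-C7 drops to a single bond, and this gives `C[CH:4](C)[CH3:7]`, isobutane, in which C4 bears the former H5 and two methyl groups and C7 is a methyl carbon holding the former H2.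

B3LYP-D3(BJ)/def2-SVP for energies, geometries and harmonic frequencies alike, ideal gases at 298.15 K and 1 atm each; in this class two molecules meet at the saddle point, and barriers count from the separated molecules. From electronic to Gibbs free energy a barrier adds three changes: zero-point energy, thermal enthalpy, and entropy times minus the temperature. This step's barrier is 48.3 kcal/mol in electronic energy and 55.9 kcal/mol in free energy: a correction of +7.6 kcal/mol. The entropy term alone comes to +12.3 kcal/mol: at the saddle point two molecules move as one unit, and free motion has turned into vibration. In the 74 steps counted for this class the median correction is +8.1 kcal/mol, four in five from +7.2 kcal/mol to +9.0 kcal/mol; this step's correction lies inside that range. A margin of 0.9 kcal/mol around the electronic barrier plus 8.1 kcal/mol took in at least four in five of these steps: keep it for a further step. For this step the sum is 56.4 kcal/mol, the computed barrier 55.9 kcal/mol: a gap of 0.5 kcal/mol, inside the margin. On the same geometries the more reliable ωB97M-V/def2-TZVP gives this step an electronic barrier of 58.1 kcal/mol.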